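Reading the drawing with an eye on the groups at the reacting atoms: `c1cc[n:7]cc1.Clc1ccc([C:4](=[O:9])[O:8][OH:6])cc1>>c1cc[n+:7]([O-:6])cc1.Clc1ccc([C:4]([OH:9])=[O:8])cc1`. As drawn, from left to right, this step is an oxidation of a pyridine at nitrogen to its N-oxide by a peracid.

Pyridine brings the nitrogen. N7 stands in a six-membered ring with five carbons, its two ring neighbours each carry a hydrogen, and N7 itself has no substituent and no hydrogen. The peracid brings a chain of atoms running C4, O8, O6, H6. C4 is a carbonyl carbon: double-bonded to O9, single-bonded to O8, and attached to a benzene ring. That benzene ring has a chlorine para to the carbon holding C4. O8 and O6 are joined by the peroxide single bond, and O6 ends the chain with H6.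

Now the bond changes. O6 passes from O8 to N7: the O6-O8 bond breaks and the N7-O6 bond forms. H6 passes from O6 to O9: the O6-H6 bond breaks and the H6-O9 bond forms. C4-O9 drops to a single bond, and O8-C4 rises to a double bond. In the drawn products, N7 has a formal positive charge and O6, bonded to N7 alone, has a formal negative charge. In the other product, O8 is the carbonyl oxygen on C4 and O9 is the hydroxyl oxygen bearing the former H6, which makes it a carboxylic acid.

The geometries are those optimised in the gas phase, and a solvent model enters by single-point energies on them; all barriers rest on electronic energies from B3LYP-D3(BJ)/def2-SVP; barriers are heights above the separated molecules. For this step a barrier of 5.0 kcal/mol in a conductor-like polarizable continuum model of acetonitrile stands beside one of 5.9 kcal/mol in the SMD (solvation model based on density) continuum model of acetonitrile, and the shift is +0.9 kcal/mol. Across the 55 steps counted in this class, the barrier shifts by a median of +1.4 kcal/mol, in eight of ten steps by +0.9 kcal/mol to +1.7 kcal/mol; this step belongs to those counted and lies at the lower edge of that span. Turning to a further step of this class, the barrier in the conductor-like model of acetonitrile plus 1.4 kcal/mol serves as the estimate of the one in the SMD model of acetonitrile; that estimate has a margin of 0.5 kcal/mol, the farthest that the span runs from its median; the margin is as wide as the shift scatters in the class and says nothing of a model's accuracy. On the present step 5.0 kcal/mol plus 1.4 kcal/mol comes out at 6.4 kcal/mol; computed in the SMD model of acetonitrile, the barrier is 5.9 kcal/mol; the gap, 0.5 kcal/mol, lies inside the margin; without the 1.4 kcal/mol of the rule the gap is 0.9 kcal/mol.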